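The reactant `CN1[CH2:4][CH:5]=[C:6](c2ccccc2F)[CH2:3]1` is a five-membered ring of one nitrogen and four carbons, and the methyl group on that nitrogen stands next to the two methylene carbons C3 and C4. C3 is bonded to C6, which carries a phenyl ring with a fluorine atom at the ortho position. C4 is bonded to C5, which bears one hydrogen. C5 and C6 share the one double bond of the ring. The step as drawn is `CN1[CH2:4][CH:5]=[C:6](c2ccccc2F)[CH2:3]1>>Cn1[cH:4][cH:5][c:6](-c2ccccc2F)[cH:3]1.[H][H]`. The step drawn here, read from left to right, is a loss of dihydrogen from a five-membered ring (a 1,4-elimination across the ring).

The two hydrogens that are lost are H4 on C4 and H3 on C3. Each of these carbons bears another hydrogen, unlabelled, which it keeps. The two reacting methylene carbons are linked through the nitrogen on one side of the ring and through C5 and C6 on the other, and neither C5 nor C6 gives up an atom. Two bonds to hydrogen break: H4-C4 and C3-H3. One bond forms: H4-H3, and this bond makes the dihydrogen molecule `[H][H]`. The carbon skeleton of the ring stays whole, while the bonds within it change their order: C4-C5 rises to a double bond, C6-C3 rises to a double bond, and C5-C6 drops to a single bond. The nitrogen keeps its methyl group, and C6 keeps the fluorinated phenyl ring. What is new in `Cn1[cH:4][cH:5][c:6](-c2ccccc2F)[cH:3]1` is a pyrrole ring, in which C3 and C4 each bear one hydrogen.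

B3LYP-D3(BJ)/def2-SVP for energies, geometries and harmonic frequencies alike, an ideal gas at 298.15 K and 1 atm; in this class one molecule passes through the saddle point, and barriers count from the reactant at its lowest located minimum. Added here are the changes in zero-point energy and thermal enthalpy and the entropy term, which is minus the temperature times the change in entropy. The barrier goes from 45.8 kcal/mol in electronic energy to 41.7 kcal/mol in free energy: by -4.1 kcal/mol. Four in five of 159 counted reactions of the class show a correction from -4.8 kcal/mol to -3.7 kcal/mol, median -4.1 kcal/mol; here it lies inside that range. Among these reactions a correction of -4.1 kcal/mol brought the electronic barrier to the one in free energy, within a margin of 0.7 kcal/mol, in at least four cases in five. Here: 41.7 kcal/mol with the median correction, 41.7 kcal/mol by the calculation: 0.0 kcal/mol apart, inside the margin.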